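Let us put the drawing on the board: `[C:4](CN(C)Cc1ccc(Cc2cn(C)nn2)cc1)#[CH:7].c1cc(ccc1F)C[N:9]=[N+:3]=[N-:2]>>c1(Cc2ccc(cc2)CN(C[c:4]2[cH:7][n:9]([n:3][n:2]2)Cc2ccc(cc2)F)C)cn(nn1)C`. On the left, C7 carries one hydrogen and C4 carries a methylene group. That methylene is joined to a nitrogen bearing a methyl group and a benzyl group, and the benzene ring of that benzyl group carries, through another methylene, a triazole ring with a methyl group of its own. That triazole ring is drawn unchanged on both sides. In the azide, N9 carries the methylene of the fluorobenzyl group, N3 is the central nitrogen with the formal positive charge, and N2 is the terminal nitrogen with the formal negative charge. Comparing the two sides, we see that C7-N9 forms and C4-N2 forms, and a new ring closes through C4, C7, N9, N3 and N2. Both molecules keep all their atoms in the product. Read left to right, the step is a cycloaddition of an azide to a terminal alkyne that gives the 1,4-triazole. Both energies and geometries were computed with OrbMol v2, a neural network potential. The potential approximates ωB97M-V/def2-TZVPD. A small network taught on like steps at the potential's target DFT level corrected both geometries and energies.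

So we have some questions for the board. How long are C7-N9 and C4-N2 in the transition structure, with the hydrogen-bearing carbon in one and the methylene-bearing carbon in the other? Do they differ there? C7-N9 at the saddle, 2.15 Å, and C4-N2, 2.14 Å, are about the same. Set beside that, we have a C7-N9 distance of 1.35 Å in the path's last minimum and C4-N2 measuring 1.36 Å at the end of the path.

Back at the transition state, what can we say of the electrons shared in each bond? We need a measure, and here GFN2-xTB supplied the Wiberg bond orders and the charges. The two new bonds show a C7-N9 bond order of 0.24 at the transition state and a C4-N2 bond order of 0.27. Within the partners, we find a C7-C4 bond order of 2.59, an N9-N3 bond order of 1.47 and an N3-N2 bond order of 2.06. Which partner gives electrons? The substrate has given up electron density at the transition state, and the fluorobenzyl azide has taken up electron density at the transition state.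

Now we turn to the energies, and the scale is gas-phase electronic energy, from the complex of the two partners. How high is this step? The computation gives an activation barrier of 21.7 kcal/mol. And where does the step end? The drawn product comes with a -72.5 kcal/mol reaction energy between the two end minima. Only one starting arrangement and conformer of the partners was followed.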